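Start with the two partners as drawn, before anything happens. Take `[CH:9]#[N+:5][NH-:3]`: C9 carries one hydrogen and a triple bond to N5, N5 holds the positive charge, and its neighbour N3 carries a hydrogen and the negative charge. Now take `Cc1ccc(S(=O)(=O)[C:8]#[N:7])cc1`: C8 carries the sulfonyl group, itself attached to a methylated benzene ring, and a triple bond to N7. The product you are heading for is `Cc1ccc(S(=O)(=O)[c:8]2[nH:3][n:5][cH:9][n:7]2)cc1`. The step drawn here, read from left to right, is a 1,3-dipolar cycloaddition of a nitrile imine to a nitrile. Two bonds form, C9-N7 and N3-C8, and the new ring holds five atoms: C9, N5, N3, C8 and N7.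

So what is the barrier of this step? How high is it, and does it stay one number when you change the kind of energy or the level? Here is our starting convention: unless something else is named, an energy here is an electronic energy at ωB97M-V/def2-TZVP on geometries from B3LYP-D3(BJ)/def2-SVP in the gas phase, and a barrier is counted from the complex of the two partners. For this step the calculation finds an 8.4 kcal/mol barrier in electronic energy above the complex of the two partners at ωB97M-V/def2-TZVP//B3LYP-D3(BJ)/def2-SVP in the gas phase.

What happens when you leave the bare electronic energy? With zero-point energy included, the step has an 8.7 kcal/mol barrier in electronic energy with zero-point energy above the complex of the two partners at ωB97M-V/def2-TZVP//B3LYP-D3(BJ)/def2-SVP in the gas phase. Now take enthalpy, where you read a 7.7 kcal/mol barrier in enthalpy above the complex of the two partners at ωB97M-V/def2-TZVP//B3LYP-D3(BJ)/def2-SVP in the gas phase.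

And what is a free energy of activation? It is the gap between the saddle point and the minimum you count from, with the thermal terms included, at a chosen temperature and standard state. The harmonic treatment yields a 10.5 kcal/mol barrier in free energy (harmonic, 1 atm) above the complex of the two partners at ωB97M-V/def2-TZVP//B3LYP-D3(BJ)/def2-SVP in the gas phase. Give the low modes their own treatment and the step stands at a 10.0 kcal/mol barrier in free energy (low modes after Grimme, 1 atm) above the complex of the two partners at ωB97M-V/def2-TZVP//B3LYP-D3(BJ)/def2-SVP in the gas phase. With the other standard state, the two treatments give a 10.5 kcal/mol barrier in free energy (harmonic, 1 M) above the complex of the two partners at ωB97M-V/def2-TZVP//B3LYP-D3(BJ)/def2-SVP in the gas phase and a 10.0 kcal/mol barrier in free energy (low modes after Grimme, 1 M) above the complex of the two partners at ωB97M-V/def2-TZVP//B3LYP-D3(BJ)/def2-SVP in the gas phase.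

Now keep the geometries and swap the level. What do you find? On the geometries optimised at B3LYP-D3(BJ)/def2-SVP, the saddle point's and those of the minima on both sides, the barrier in electronic energy above the complex of the two partners in the gas phase comes to 7.8 kcal/mol at B3LYP-D3(BJ)/def2-SVP, 6.6 kcal/mol at B3LYP-D3(BJ)/6-31G(d), 9.0 kcal/mol at M06-2X/def2-TZVP and 8.4 kcal/mol at ωB97M-V/def2-TZVP. Take one comparison: set against B3LYP-D3(BJ)/def2-SVP, B3LYP-D3(BJ)/6-31G(d)//B3LYP-D3(BJ)/def2-SVP lowers the barrier, counted from the complex of the two partners, by 1.2 kcal/mol, both in electronic energy in the gas phase. In the next comparison, set against B3LYP-D3(BJ)/def2-SVP, M06-2X/def2-TZVP//B3LYP-D3(BJ)/def2-SVP raises the barrier, counted from the complex of the two partners, by 1.2 kcal/mol, both in electronic energy in the gas phase.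

Where does the step lead? The path has a -83.1 kcal/mol reaction energy in electronic energy between the minima at the two ends of the path at B3LYP-D3(BJ)/def2-SVP in the gas phase. The step ends with a -87.8 kcal/mol reaction energy in electronic energy between the minima at the two ends of the path at ωB97M-V/def2-TZVP//B3LYP-D3(BJ)/def2-SVP in the gas phase.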